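Look at the two molecules on the board. In `c1ccc([N-:8][N+:3]#[CH:2])cc1` the phenyl group sits on N8, N3 stands in the middle of the chain, and C2 at the other end carries a hydrogen and is triply bonded to N3. As drawn, N3 has the formal positive charge and N8 the formal negative one. In `CO/[CH:9]=[CH:1]/C` the methoxy group sits on C9 and the methyl group on C1, and a double bond joins those two carbons.

What can these two partners do? The chain ends, C2 and N8, must each find a carbon of that double bond, and you can pair them in two ways. Here is one way: `c1ccc([N-:8][N+:3]#[CH:2])cc1.CO/[CH:9]=[CH:1]/C>>CO[C@@H:9]1[N:8](c2ccccc2)[N:3]=[CH:2][C@H:1]1C`. C2 bonds to C1 and N8 bonds to C9, which gives `CO[C@H]1[C@H](C)C=NN1c1ccccc1`, the methoxy-bearing carbon at nitrogen. Here is the other way: `c1ccc([N-:8][N+:3]#[CH:2])cc1.CO/[CH:9]=[CH:1]/C>>CO[C@@H:9]1[CH:2]=[N:3][N:8](c2ccccc2)[C@H:1]1C`. C2 bonds to C9 and N8 bonds to C1, which gives `CO[C@@H:9]1[CH:2]=[N:3][N:8](c2ccccc2)[C@H:1]1C`, the methoxy-bearing carbon at carbon. Two bonds form on each path, and each product holds a ring of five atoms. As drawn, C2-N3 drops to a double bond and C1-C9 drops to a single bond on both paths.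

Which pairing would you bet on from the structures alone? The forecaster reasoned that the oxygen lone pair would push up the filled orbital of the enol ether. It reasoned that this orbital would have its largest coefficient on C1. The forecaster thought that the empty orbital of the chain would be largest on C2, and it reasoned that matching large with large would join C2 to C1. The forecaster argued that N8 would then pair with the partially positive C9. The oxygen next to C9 should help there as charge built up. The rival pairing would gain nothing from the oxygen at the carbon next to nitrogen. The forecaster expected that the methoxy-bearing carbon at nitrogen path would have the lower barrier.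

Now to the calculation: unless the sentence names something else, read every energy as electronic energy at ωB97M-V/def2-TZVP on geometries from B3LYP-D3(BJ)/def2-SVP in the gas phase and every barrier as measured from the separated molecules. On the two barriers, the blind forecast that the methoxy-bearing carbon at nitrogen path would have the lower barrier does not hold: the barrier in electronic energy above the separated molecules at ωB97M-V/def2-TZVP//B3LYP-D3(BJ)/def2-SVP in the gas phase on the methoxy-bearing carbon at nitrogen path, 8.7 kcal/mol, and that on the methoxy-bearing carbon at carbon path, 9.6 kcal/mol, are about the same.

What do the two saddle points look like? At each of them the reacting atoms form a ring of five atoms. You will also want bond orders from here on, and the bond orders are of Wiberg's kind, in the IAO basis, at B3LYP-D3(BJ)/def2-SVP.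

Start with the path that joins C2 to C1. The optimised structure has 2.29 Å for C2-C1 and 2.56 Å for N8-C9 at the transition state of the methoxy-bearing carbon at nitrogen path. In bond order, C2-C1 has covered 26% of the way to its product bond order, and N8-C9 has covered 15% of the way to its product bond order.

Now do the same for the path that joins C2 to C9. Here the optimised structure has 2.22 Å for C2-C9 and 2.48 Å for N8-C1 at the transition state of the methoxy-bearing carbon at carbon path. In bond order, C2-C9 has covered 30% of the way to its product bond order, and N8-C1 has covered 20% of the way to its product bond order.

Where do these saddle points stand along the way from reactants to ring? The transition state is early in both paths.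

Now set the two heights side by side. The barrier in electronic energy above the separated molecules at ωB97M-V/def2-TZVP//B3LYP-D3(BJ)/def2-SVP in the gas phase of the methoxy-bearing carbon at carbon path and that of the methoxy-bearing carbon at nitrogen path lie 0.9 kcal/mol apart, which counts as about the same. What can you say of the two paths from that gap? The methoxy-bearing carbon at nitrogen path and the methoxy-bearing carbon at carbon path lie too close to name a winner.

And the ring products themselves? The reaction energy in electronic energy between the separate, relaxed molecules of the two sides at ωB97M-V/def2-TZVP//B3LYP-D3(BJ)/def2-SVP in the gas phase on the methoxy-bearing carbon at nitrogen path, -70.4 kcal/mol, is lower than that on the methoxy-bearing carbon at carbon path, -65.5 kcal/mol.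

One comparison remains, with the energies taken from the method that gave the geometries, and there the barrier in electronic energy above the separated molecules at B3LYP-D3(BJ)/def2-SVP in the gas phase on the methoxy-bearing carbon at nitrogen path, 4.1 kcal/mol, is lower than that on the methoxy-bearing carbon at carbon path, 5.5 kcal/mol.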